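Question: what barrier and what reaction energy does this step have at each of three levels of theory, all on the same optimised structures?

The step as drawn is `C[Si-:1](C)[S@@H+:4]Cc1ccccc1F>>C[SiH:1](C)[S:4]Cc1ccccc1F`. On the left, Si1 carries two methyl groups, a formal negative charge and a bond to S4. S4 carries a formal positive charge, H4 and a benzyl group whose ring has fluorine on the carbon next to the one that bears the methylene. On the right both formal charges are gone, and the former H4 stands on Si1. So the Si1-H4 bond forms and the S4-H4 bond breaks, while Si1 and S4 stay bonded to each other.

The step drawn here, read from left to right, is a shift of a hydrogen from sulfur to silicon in the Lewis adduct of a silylene with a single thiol molecule, the second half of the insertion into the S-H bond, computed in the gas phase.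

Two questions are open. How high is the saddle point between these two structures, and how much energy separates the two ends? A third question comes with them: how far does each answer differ from level to level?

The saddle point and the minima on both sides were optimised at B3LYP-D3(BJ)/def2-SVP, so the answer starts from that level. Here the level is B3LYP-D3(BJ)/def2-SVP in the gas phase, energies are told in electronic energy and a barrier is measured from the reactant at its lowest located minimum, save where something else is named. Between the two structures the calculation finds a barrier of 10.7 kcal/mol at B3LYP-D3(BJ)/def2-SVP in the gas phase, in electronic energy, above the reactant at its lowest located minimum. Across the whole step it has a -54.1 kcal/mol reaction energy at B3LYP-D3(BJ)/def2-SVP in the gas phase, in electronic energy, between the reactant and the product, each at its lowest located minimum.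

The next level keeps the functional and changes the basis set, as single points on the optimised structures. The saddle point there comes out with a barrier of 11.2 kcal/mol at B3LYP-D3(BJ)/def2-TZVP//B3LYP-D3(BJ)/def2-SVP in the gas phase, in electronic energy, above the reactant at its lowest located minimum. The two ends of the step are separated by a -54.0 kcal/mol reaction energy at B3LYP-D3(BJ)/def2-TZVP//B3LYP-D3(BJ)/def2-SVP in the gas phase, in electronic energy, between the reactant and the product, each at its lowest located minimum. Set against B3LYP-D3(BJ)/def2-SVP, B3LYP-D3(BJ)/def2-TZVP//B3LYP-D3(BJ)/def2-SVP moves the barrier, counted from the reactant at its lowest located minimum, by 0.5 kcal/mol: the two values count as about the same; both barriers are in electronic energy in the gas phase.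

The remaining level changes both functional and basis set, again as single points on those structures. For the saddle point the calculation now has a barrier of 12.1 kcal/mol at ωB97X-D/6-311+G(d,p)//B3LYP-D3(BJ)/def2-SVP in the gas phase, in electronic energy, above the reactant at its lowest located minimum. The two ends are separated by a -56.7 kcal/mol reaction energy at ωB97X-D/6-311+G(d,p)//B3LYP-D3(BJ)/def2-SVP in the gas phase, in electronic energy, between the reactant and the product, each at its lowest located minimum. Set against B3LYP-D3(BJ)/def2-SVP, ωB97X-D/6-311+G(d,p)//B3LYP-D3(BJ)/def2-SVP raises the barrier, counted from the reactant at its lowest located minimum, by 1.4 kcal/mol; both barriers are in electronic energy in the gas phase.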